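`[RhH2+:3]<-1<-2(<-[OH]C)(<-[P:4](CCC[P:2]1(c1ccccc1)c1ccccc1)(c1ccccc1)c1ccccc1)<-[CH2:5]=[CH:6]2[C@@H]1OC(/C=C/c2ccccc2)=N[C@H]1S`

A: Our organic partner is a vinyl group, C5-C6, held side-on by Rh3 through both carbons. C6 carries a five-membered ring of oxygen, nitrogen and three carbons, and that ring bears a thiol and a styryl arm.

B: Let us see the whole step: `[RhH2+:3]<-1<-2(<-[OH]C)(<-[P:4](CCC[P:2]1(c1ccccc1)c1ccccc1)(c1ccccc1)c1ccccc1)<-[CH2:5]=[CH:6]2[C@@H]1OC(/C=C/c2ccccc2)=N[C@H]1S>>[RhH+:3]<-1([C@H:6]([C@H]2[C@@H](N=C(/C=C/c3ccccc3)O2)S)[CH3:5])(<-[OH]C)<-[P:2](c2ccccc2)(CCC[P:4]1(c1ccccc1)c1ccccc1)c1ccccc1`

A: The step is a hydride shift from a cationic rhodium dihydride to the end carbon of a bound alkene.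

B: What supplies the numbers for it?

A: The energies and coordinates are those of a neural network potential, OrbMol v2.

B: What else sits on the metal?

A: In the starting complex Rh3 holds bis(diphenylphosphino)propane and methanol. Two hydrides sit there as well, H3 and a partner that stays on Rh3 throughout.

B: What balances the charge?

A: The complex holds one positive charge overall, and no counterion was included.

B: Which bonds change?

A: C5-H3 forms, and Rh3-H3 and Rh3-C5 pass into an agostic contact. C5 ends as a methyl carbon, and C6 ends as an alkyl carbon on Rh3.

B: Does the alkene have to turn first?

A: The alkene starts lined up with the bond from Rh3 to H3, so no turn is in the barrier.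

B: Does anything hold C5 after the shift?

A: Though it is not drawn, at the end H3 and C5 are still held by Rh3, an agostic contact.

B: Were other arrangements around Rh3 tried?

A: Forms with the ligands rearranged were not computed.

B: Now take the shape at the three points, beginning with the atoms on the metal.

A: Rh3-H3 goes from 1.58 Å in the starting form to 1.62 Å at the top of the barrier and to 1.87 Å in the final form. In the starting form Rh3-C5 is 2.26 Å, at the top of the barrier 2.24 Å, in the final form 2.33 Å.

B: What about the new bond?

A: In the final form C5-H3 reads 1.19 Å. The saddle-point length of C5-H3 is left out, as the method fixes it less well.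

B: And the two alkene carbons?

A: In the starting form C6-C5 is 1.38 Å, at the top of the barrier 1.42 Å, in the final form 1.50 Å. Rh3-C6 passes from 2.14 Å at the top of the barrier to 2.06 Å in the final form.

B: How do the phosphorus atoms respond?

A: At the top of the barrier Rh3-P2 measures 2.34 Å; it is 2.39 Å in the starting form and 2.25 Å in the final form. Rh3-P4 moves from 2.28 Å in the starting form to 2.32 Å at the top of the barrier and to 2.37 Å in the final form.

B: On to the energies, then. What was done to them after the geometries?

A: OrbMol v2 imitates ωB97M-V/def2-TZVPD; a small network trained at that level on similar steps corrected the electronic energies.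

B: Is anything missing from them?

A: Zero-point energy is not part of the electronic energies, and a hydrogen moves in this step.

B: Where do we set the scale?

A: Counting starts at the first minimum, with gas-phase electronic energy. The shift then takes a climb of 2.7 kcal/mol to the saddle point. One starting conformer underlies the barrier.

B: Where does the step end on that scale?

A: The second minimum sits 2.5 kcal/mol below the first.

B: How far can we trust a barrier of this kind?

A: One barrier of the step, forward or back, lies near the method's error.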